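On seeing the structures, the forecaster thought of a formyl group that would shift from carbon to oxygen while the chain closes to a small ring. The reactant is `N[C:7](C[CH2:6][CH:2]=O)=[O:9]` and the product is `N[C:7]1([O:9][CH:2]=O)C[CH2:6]1`.

Which bonds change? C6-C2 breaks. C2-O9 forms. C6-C7 forms, and with it a ring of three carbon atoms closes. C7-O9 drops to a single bond. The four reacting atoms C2, C6, C7 and O9 make up a ring of four at the transition state.

How costly did the step look from the structures alone? The forecaster reasoned that a four-centre shift of this kind would be demanding. It thought that the amino group on C7 could support positive character at that carbon, and it thought that the aldehyde carbonyl could take up negative character at C2. The forecaster judged that this polarisation would ease the cost without making the step cheap.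

Where was the transition state expected to lie? The forecaster expected the product to stand above the reactant in energy. It reasoned that the transition state should therefore be late, with C6-C2 expected to be long already and C6-C7 expected to be largely made.

What does the geometry of the saddle point look like? The calculation gives lengths of 2.04 Å for C6-C7 and 1.50 Å for C2-O9 and 2.26 Å for C6-C2 at the transition state.

How far has each bond come? For what follows, charges are IAO charges and bond orders are Wiberg bond orders in the IAO basis, at B3LYP-D3(BJ)/def2-SVP on the data set's geometries. The calculation gives a C6-C2 bond order of 0.31 at the transition state and a C6-C7 bond order of 0.35, and beside them stands a C2-O9 bond order of 0.75. On the shares of change: C6-C2 has made 70% of its change in bond order, and C2-O9 has made 68% of its change in bond order. For the ring-closing bond, C6-C7 has made 37% of its change in bond order. On the average, the three forming and breaking bonds have made 58% of their change in bond order on average. The calculation also gives a synchronicity of 0.81 at the transition state.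

How is the charge spread over the four atoms? The calculation puts -0.46 e on C6 at the transition state and 0.41 e on C7. On the formyl side it puts 0.34 e on C2 and -0.39 e on O9.

How high is the barrier? A word on conventions comes first: the level is B3LYP-D3/TZVP in the gas phase and the energies are given in electronic energy, unless something else is named; a barrier is counted from the reactant as the data set optimised it on its own. The energies are the RGD1 data set's own, at B3LYP-D3/TZVP; the set assigned the saddle point to this reaction with a trained classifier and reports no path followed from it at a DFT level; bond orders and charges are ours, at B3LYP-D3(BJ)/def2-SVP on the data set's geometries. The calculation gives a 74.8 kcal/mol barrier in electronic energy at B3LYP-D3/TZVP in the gas phase (above the reactant as the data set optimised it on its own). For the two sides it gives a reaction energy of 29.2 kcal/mol in electronic energy at B3LYP-D3/TZVP in the gas phase (between the molecules of the two sides, each as the data set optimised it on its own). For the back reaction it gives a 45.7 kcal/mol reverse barrier in electronic energy at B3LYP-D3/TZVP in the gas phase (above the product as the data set optimised it on its own).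

What became of each guess? On the barrier, the blind forecast of 58.0 kcal/mol for the barrier in electronic energy at B3LYP-D3/TZVP in the gas phase (above the reactant as the data set optimised it on its own) came out 16.8 kcal/mol too low. On the position of the saddle point, the blind forecast that the transition state would be late does not hold: the saddle point is central. On the ring-closing bond, the blind forecast of 2.00 Å for C6-C7 at the transition state came out 0.04 Å too short, which counts as a hit. On the bond to the formyl carbon, the forecast of 2.25 Å for C6-C2 came out 0.01 Å too short, which counts as a hit.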